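Read the groups on the reacting atoms straight off the drawing: `CCC/[CH:1]=[CH:3]/[CH2:6][O:7][C:8](C)=[CH2:9]>>CCC[C@H:1]([CH2:9][C:8](C)=[O:7])[CH:3]=[CH2:6]`. As drawn, from left to right, this step is a Claisen-type [3,3]-sigmatropic rearrangement of an allyl vinyl or allyl aryl ether, sulfide or amine. What sits at the reacting atoms of the ether `[CH2:9]=[C:8](C)[O:7][CH2:6]/[CH:3]=[CH:1]/CCC`? O7 carries two carbons, C6 and C8. C6 is a methylene joined to C3, and C3 is double-bonded to C1, which bears one hydrogen and a propyl chain. C8 bears a methyl group and is double-bonded to C9, a methylene end. And on the other side of the arrow? You find the ketone `[CH2:6]=[CH:3][C@H:1](CCC)[CH2:9][C:8](C)=[O:7]`, with the methyl group on C8 and the methylene C9 standing between C8 and C1. C1 is drawn as a stereocentre, bearing a hydrogen, the propyl chain, C9 and the vinyl group made up of C3 and C6. Which bonds change? C9-C1 forms and O7-C6 breaks. C8-O7 rises to a double bond, C6-C3 rises to a double bond, C9-C8 drops to a single bond, and C3-C1 drops to a single bond. The level is B3LYP-D3(BJ)/def2-SVP throughout, and the kind of energy is electronic; a solvent model enters by single points alone, on the geometries optimised in the gas phase; as its zero a barrier has the reactant at its lowest located minimum. For this step the calculation gives a barrier of 27.4 kcal/mol in the gas phase and of 25.5 kcal/mol in a conductor-like polarizable continuum model of acetonitrile, a shift of -1.9 kcal/mol with the change of medium. Looking at all 2,229 counted steps of this class, the shifts centre on a median of -1.2 kcal/mol, with eight of ten inside -2.1 kcal/mol to -0.2 kcal/mol; this step belongs to those counted and lies within that span. If a further step of this class is in question, to get the barrier in the conductor-like model of acetonitrile, take 1.2 kcal/mol off the one in the gas phase, the margin being 1.0 kcal/mol (so far does the span reach from its median); the margin takes up the spread of the shift: how near a continuum model comes to a real solvent is another matter; the margin of this class is larger than half of its median shift (1.0 kcal/mol against 1.2 kcal/mol): in eight of ten counted steps the barrier shifts the same way, by -2.1 kcal/mol at one end and -0.2 kcal/mol at the other. This step's barrier by the rule is 27.4 kcal/mol less 1.2 kcal/mol, which is 26.2 kcal/mol, beside 25.5 kcal/mol computed in the conductor-like model of acetonitrile, a distance of 0.7 kcal/mol, inside the margin; the barrier in the gas phase, left as it is, lies 1.9 kcal/mol from the value computed in the conductor-like model of acetonitrile.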